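`O=c1o[cH:6][cH:8][cH:5][cH:4]1.Fc1c(F)c(F)c([CH:2]=[CH2:3])c(F)c1F`

With C4-C3 and C6-C2 as the bonds to be made in `O=c1o[cH:6][cH:8][cH:5][cH:4]1.Fc1c(F)c(F)c([CH:2]=[CH2:3])c(F)c1F>>O=C1O[C@H:6]2[CH:8]=[CH:5][C@@H:4]1[CH2:3][C@H:2]2c1c(F)c(F)c(F)c(F)c1F`, which other bonds change, and what do the reacting atoms carry?

As drawn, from left to right, this step is a Diels-Alder reaction of a 2-pyrone with an alkene.

The first molecule, `O=c1o[cH:6][cH:8][cH:5][cH:4]1`, is a ring of five carbons and one oxygen. From the carbonyl carbon the ring runs through the ring oxygen, C6, C8, C5 and C4 and back, with double bonds drawn at C8-C6 and C4-C5. The second molecule, `Fc1c(F)c(F)c([CH:2]=[CH2:3])c(F)c1F`, is a vinyl group on a benzene ring that carries five fluorine atoms: C2 is bonded to that ring, and C3 is the methylene end. The product, `O=C1O[C@H:6]2[CH:8]=[CH:5][C@@H:4]1[CH2:3][C@H:2]2c1c(F)c(F)c(F)c(F)c1F`, is one bridged molecule. C4 and C6 are its bridgeheads, and three bridges of two atoms join them: the carbonyl carbon with the ring oxygen, C5 with C8, and C3 with C2.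

Two bonds form. C4-C3 joins the methylene end to the ring carbon bonded to the carbonyl carbon, and C6-C2 joins the carbon bearing the fluorinated ring to the ring carbon bonded to the ring oxygen. No pair of bonded atoms comes apart. C8-C6 drops to a single bond, C4-C5 drops to a single bond, and C3-C2 drops to a single bond, while C5-C8 rises to a double bond.

C4 carries the carbonyl carbon and one hydrogen, C6 the ring oxygen and one hydrogen, C2 the fluorinated benzene ring and one hydrogen, and C3 two hydrogens. In the product, C4, C6 and C2 are drawn as stereocentres.

All energies are electronic energies in the gas phase; reaction energies are differences between the separate, relaxed molecules of the two sides; one set of geometries, optimised at B3LYP-D3(BJ)/def2-SVP, serves both levels.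

At M06-2X/def2-TZVP this step's reaction energy is -24.2 kcal/mol; at ωB97M-V/def2-TZVP it is -28.4 kcal/mol: a shift of -4.2 kcal/mol.

Among the 317 steps counted for this class, shifts run from -4.7 kcal/mol to -3.5 kcal/mol in eight cases of ten, with a median of -4.1 kcal/mol; this step is among those counted and lies inside that span.

For a further step of this class, its reaction energy at M06-2X/def2-TZVP less 4.1 kcal/mol stands for the one at ωB97M-V/def2-TZVP, with a margin of 0.6 kcal/mol, that span's farthest reach from its median; the margin tells how well the one level can stand in for the other in this class, not how accurate either is.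

This step by the rule: -24.2 kcal/mol less 4.1 kcal/mol comes to -28.3 kcal/mol; at ωB97M-V/def2-TZVP the calculation gives -28.4 kcal/mol, 0.1 kcal/mol away, inside the margin.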